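`c1ccc(-[c:10]2[c:9]([O:3][CH2:2][CH:7]=[CH2:1])cc[cH:5][cH:4]2)nc1`

Let us start with what is drawn. C10 is a carbon of the benzene ring and carries a pyridine ring as its substituent. Next door, C9 carries the ether oxygen O3, and O3 carries the allyl chain: C2 is the methylene on oxygen, C7 the middle carbon, C1 the terminal methylene of the double bond. We write the step as `c1ccc(-[c:10]2[c:9]([O:3][CH2:2][CH:7]=[CH2:1])cc[cH:5][cH:4]2)nc1>>C1=C[CH:5]=[CH:4][C@:10](c2ccccn2)([CH2:1][CH:7]=[CH2:2])[C:9]1=[O:3]`. The step drawn here, read from left to right, is a Claisen-type [3,3]-sigmatropic rearrangement of an allyl vinyl or allyl aryl ether, sulfide or amine.

On the drawing, one new bond forms, C10-C1, and one bond breaks, O3-C2. C2-C7 rises to a double bond, C7-C1 drops to a single bond, and C9-O3 rises to a double bond. C10 ends up with four carbon neighbours: the pyridine ring, the allyl chain, C9 and C4.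

What should we make of this from the structures alone? The forecaster reasoned that both bond changes would happen inside one cyclic transition state, so the path should run in one stage. The forecaster expected O3-C2 to change ahead of C10-C1, since the oxygen should accept charge well. The forecaster argued that the dienone would stay blocked at C10, so the step should cost energy and the transition state should be late. The forecaster judged that the boat shape of the six-atom ring and the substitution at C10 would push the barrier up.

Now we walk the path. The level is B3LYP-D3(BJ)/def2-SVP in the gas phase, the energies are given in electronic energy and a barrier is counted from the minimum at the reactant end of the path, unless something else is named. The bond orders are of Wiberg's kind, in the IAO basis. Our eyes go to C10 and C1, then to O3 and C2; in the computed path, 25% of the way along the stretch of the path in which the bonds change, the electronic energy at B3LYP-D3(BJ)/def2-SVP in the gas phase lies 25.9 kcal/mol above the minimum at the reactant end of the path; C10-C1 measures 2.64 Å (bond order 0.08), O3-C2 measures 1.93 Å (0.55).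

Where does the transition state lie? The transition state comes at 58% of the stretch of the path in which the bonds change. The blind forecast that the transition state would be late does not hold: the two forming and breaking bonds have made 58% of their change in bond order at the transition state, on average: by that measure (under 40% early, over 60% late) it is central; where it lies on the way, in per cent of the stretch, is another measure.

How high is the transition state? The calculation arrives at a barrier that comes to 41.0 kcal/mol above the minimum at the reactant end of the path, in electronic energy at ωB97M-V/def2-TZVP//B3LYP-D3(BJ)/def2-SVP in the gas phase. Beside it stands a barrier that comes to 33.0 kcal/mol above the minimum at the reactant end of the path, in electronic energy at B3LYP-D3(BJ)/def2-SVP in the gas phase. The blind forecast of 36.0 kcal/mol for the barrier in electronic energy above the minimum at the reactant end of the path at B3LYP-D3(BJ)/def2-SVP in the gas phase lies 3.0 kcal/mol over the calculated value.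

And do C10-C1 and O3-C2 change together or one after the other? The blind forecast that O3-C2 would change before C10-C1 along the path holds: along the path C10-C1 lags behind O3-C2. O3-C2 has made half of its change by 31% of the stretch of the path in which the bonds change, and C10-C1 has made half of its change by 70% of that stretch. The blind forecast that the path would run in one stage holds: the path has a single stage.

We turn once more to C10-C1 and O3-C2, and 98% of the way along the stretch of the path in which the bonds change, the electronic energy at B3LYP-D3(BJ)/def2-SVP in the gas phase lies 23.7 kcal/mol above the minimum at the reactant end of the path; C10-C1 measures 1.73 Å (bond order 0.80), O3-C2 measures 2.71 Å (0.02). The point at 98% of that stretch is not the path's end: its energy stands 11.0 kcal/mol above the minimum at the product end of the path. We close with a reaction energy of 12.7 kcal/mol between the minima at the two ends of the path, in electronic energy at B3LYP-D3(BJ)/def2-SVP in the gas phase.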